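In `COC(=O)Oc1ccc([C:2]2=[CH:5][C:10](=[O:9])[C:3](=[O:6])[O:1]2)cc1>>COC(=O)Oc1ccc([C:2]([CH:5]=[C:10]=[O:9])=[O:1])cc1.[C-:3]#[O+:6]`, two bonds have to break, O1-C3 and C3-C10, and none has to form. Start with the ring that holds them. It is a five-membered ring: O1, C2, C5, C10 and C3 in turn, with C3 joined back to O1. C2 carries the aryl group and is double-bonded to C5, which carries the one hydrogen on the ring. C10 and C3 are neighbouring carbonyl carbons, with O9 on C10 and O6 on C3.

C3 has three neighbours: O1, C10 and O6. Cut O1-C3 and C3-C10 and it keeps O6 alone, so these two atoms leave as carbon monoxide, `[C-:3]#[O+:6]`. C3-O6 rises to a triple bond as drawn. One molecule goes in and two come out.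

The other product is an open chain, `COC(=O)Oc1ccc([C:2](=[O:1])[CH:5]=[C:10]=[O:9])cc1`. O1 now has C2 as its one neighbour, so O1-C2 rises to a double bond, and the ring oxygen has become a ketone oxygen next to the aryl group. C5-C2 drops to a single bond. C10-C5 rises to a double bond. Read along the chain from O1 to C10, the three bonds go up, down, up. C10-O9 is drawn double on both sides, and C10 now has just C5 and O9 as neighbours, so the end of the chain is a ketene. The aryl ring and the methyl carbonate group at its para position stay as drawn.

How high is the barrier to this fragmentation? No structure was relaxed in a solvent: each number there rests on single points at the gas-phase geometries and is set against the gas phase; energies are electronic, at B3LYP-D3(BJ)/def2-SVP, the barrier counted from the minimum at the reactant end of the path; 0.5 kcal/mol or less counts as about the same. The calculation gives the step a barrier of 28.5 kcal/mol in the gas phase. With the conductor-like model, acetonitrile raises the barrier by 3.5 kcal/mol; toluene raises it by 1.9 kcal/mol. With SMD, acetonitrile raises the barrier by 4.7 kcal/mol; toluene raises it by 3.0 kcal/mol. The two continuum models part most for acetonitrile: SMD gives a barrier 1.2 kcal/mol higher than the conductor-like model. Charges are IAO charges. O1 is the ring oxygen, C2 the ring carbon bearing the aryl group, C5 the ring carbon bearing hydrogen, C10 and C3 the two carbonyl carbons, and O9 and O6 their oxygens; at these atoms O1-C3 and C3-C10 break, and the bond orders of O1-C2, C3-O6, C10-C5, C5-C2 and C10-O9 change. The labelled atoms bear about as much charge, whatever its sign, at the transition state as at the reactant end of the path. Take 100 steps computed alike whose labelled atoms bear about as much charge, signs aside, at the transition state: acetonitrile in the conductor-like model lowers the barrier in 46 of them, leaves it about the same in 36 and raises it in 18; this step is among the 18 with the higher barrier; in SMD acetonitrile raises this step's barrier.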